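`COC/[CH:9]=[CH:6]/[CH:2]=[CH2:8].c1coc(C[CH:4]=[O:7])n1`

Look first at what hangs on the reacting atoms. C9, one end of the diene, carries a methoxymethyl group, and the other end, C8, is a bare methylene. The aldehyde carbon C4 bears a methylene that ties it to an oxazole ring, and O7 is its carbonyl oxygen. The step as drawn is `COC/[CH:9]=[CH:6]/[CH:2]=[CH2:8].c1coc(C[CH:4]=[O:7])n1>>COC[C@@H:9]1[CH:6]=[CH:2][CH2:8][C@H:4](Cc2ncco2)[O:7]1`. The step drawn here, read from left to right, is a hetero-Diels-Alder reaction of a diene with a heterodienophile. The new bonds C8-C4 and C9-O7 form, C4-O7 drops to a single bond, C8-C2 and C6-C9 drop to single bonds, and C2-C6 rises to a double bond. The product holds a six-membered ring with one oxygen in it.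

From the structures alone, the forecaster reasoned that this aldehyde would be a poor partner for this diene. The forecaster thought the carbon-oxygen pi bond strong and the group on the diene a weak donor. The forecaster expected only a mild inductive pull from the oxazole ring on C4. It concluded that the barrier should stand above that of an activated all-carbon case. For the whole step, the forecaster reasoned that two pi bonds would be traded for two new single bonds. It thought a new carbon-oxygen single bond less rewarding than a carbon-carbon one. It expected slight help from turning a terminal alkene into an internal one. The forecaster concluded that the step should release energy.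

For the numbers that come now, the level is ωB97M-V/def2-TZVP//B3LYP-D3(BJ)/def2-SVP in the gas phase, the energies are given in electronic energy and a barrier is counted from the separated molecules, unless something else is named. The endo transition state, with its ring of six reacting atoms, has a barrier that comes to 18.1 kcal/mol above the separated molecules, in electronic energy at ωB97M-V/def2-TZVP//B3LYP-D3(BJ)/def2-SVP in the gas phase. The blind forecast of 28.0 kcal/mol for the barrier in electronic energy above the separated molecules at ωB97M-V/def2-TZVP//B3LYP-D3(BJ)/def2-SVP in the gas phase was 9.9 kcal/mol too high.

Yet one saddle point can carry several barriers. Move the starting point and the same saddle point carries a barrier that comes to 20.4 kcal/mol above the complex of the two partners, in electronic energy at ωB97M-V/def2-TZVP//B3LYP-D3(BJ)/def2-SVP in the gas phase. The gap between the two starting points can also be read at the level of the geometries. Counted from the complex of the two partners the barrier in electronic energy at B3LYP-D3(BJ)/def2-SVP in the gas phase is 4.8 kcal/mol higher than counted from the separated molecules. One caution: in a basis of this size each partner borrows the other's basis functions once the two are close, which lowers the complex and the transition state by a few kcal/mol against the separated molecules (basis-set superposition).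

Now leave the geometries alone and change the method that prices them. Side by side, with the saddle point and the minima on both sides kept as optimised at B3LYP-D3(BJ)/def2-SVP, the barrier in electronic energy above the separated molecules in the gas phase comes to 12.1 kcal/mol at B3LYP-D3(BJ)/def2-SVP, 10.9 kcal/mol at B3LYP-D3(BJ)/6-31G(d), 18.2 kcal/mol at M06-2X/def2-TZVP, 19.2 kcal/mol at ωB97X-D/def2-TZVP and 18.1 kcal/mol at ωB97M-V/def2-TZVP. Taking these one at a time, in electronic energy in the gas phase, the change from B3LYP-D3(BJ)/def2-SVP to B3LYP-D3(BJ)/6-31G(d)//B3LYP-D3(BJ)/def2-SVP lowers the barrier, counted from the separated molecules, by 1.2 kcal/mol. Next, in electronic energy in the gas phase, the change from B3LYP-D3(BJ)/def2-SVP to M06-2X/def2-TZVP//B3LYP-D3(BJ)/def2-SVP raises the barrier, counted from the separated molecules, by 6.1 kcal/mol. Finally, in electronic energy in the gas phase, the change from B3LYP-D3(BJ)/def2-SVP to ωB97X-D/def2-TZVP//B3LYP-D3(BJ)/def2-SVP raises the barrier, counted from the separated molecules, by 7.1 kcal/mol.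

The path ends at the ring `COC[C@@H]1C=CC[C@H](Cc2ncco2)O1`. The climb and descent close on a reaction energy that comes to -23.2 kcal/mol between the minima at the two ends of the path, in electronic energy at ωB97M-V/def2-TZVP//B3LYP-D3(BJ)/def2-SVP in the gas phase. The same two ends also carry a reaction energy that comes to -20.3 kcal/mol between the minima at the two ends of the path, in electronic energy at B3LYP-D3(BJ)/def2-SVP in the gas phase. The overall balance is a reaction energy that comes to -30.9 kcal/mol between the separate, relaxed molecules of the two sides, in electronic energy at ωB97M-V/def2-TZVP//B3LYP-D3(BJ)/def2-SVP in the gas phase. The blind forecast of -15.0 kcal/mol for the reaction energy in electronic energy between the separate, relaxed molecules of the two sides at ωB97M-V/def2-TZVP//B3LYP-D3(BJ)/def2-SVP in the gas phase was 15.9 kcal/mol too high.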